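`C[C@@H:1]1[CH:2]=[C:7](Br)[CH2:6][C:8]1=[O:3]>>C/[CH:1]=[CH:2]/[C:7](Br)=[CH2:6].[C-:8]#[O+:3]`

`C[C@H:1]1[CH:2]=[C:7](C=O)[CH2:6][C:8]1=[O:3]>>C/[CH:1]=[CH:2]/[C:7](C=O)=[CH2:6].[C-:8]#[O+:3]`

Read from left to right, both reactions drawn here are of one class: each is a cheletropic loss of carbon monoxide from a cyclic ketone to a diene.

The group on C7 is the change between the two structures: the bromo member carries a bromine atom there, the formyl member a formyl group. Each molecule is a five-membered cyclic ketone, with the ring running C1, C2, C7, C6, C8. C8 is the carbonyl carbon and bears O3, C1 bears a methyl group, C6 is a methylene, and C2 and C7 share the ring's double bond. In both members C1-C8 and C6-C8 break, which frees C8 with O3. C1-C2 rises to a double bond, C7-C6 rises to a double bond, C8-O3 rises to a triple bond, and C2-C7 drops to a single bond. C7 keeps its three neighbours and is bonded to C6, one of the two atoms that part from C8. The products are carbon monoxide, from C8 and O3, and an open-chain diene with the bromine atom or the formyl group on C7, the methyl group on C1 and a methylene end at C6.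

The two barriers have the same kind of zero: the reactant at its lowest located minimum; a gap is called only where it is larger than 1.0 kcal/mol; both kinds of energy are computed on one set of geometries, optimised at B3LYP-D3(BJ)/def2-SVP, with the harmonic frequencies from there; every barrier below is computed at B3LYP-D3(BJ)/def2-SVP in the gas phase; 298.15 K and 1 atm, ideal gas, are the conditions of the free energies. The bromo member comes to a barrier of 51.5 kcal/mol in electronic energy, the formyl member to one of 49.6 kcal/mol; between the two lies a gap of 1.9 kcal/mol, the formyl member being the lower. In free energy one finds a barrier of 48.2 kcal/mol for the bromo member and of 46.1 kcal/mol for the formyl member; the formyl member's is the lower by 2.1 kcal/mol. The change from electronic energy to free energy moves the bromo member's barrier by -3.3 kcal/mol and the formyl member's by -3.5 kcal/mol; the gap, the formyl member's barrier less the bromo member's, goes from -1.9 kcal/mol to -2.1 kcal/mol: a move of 0.2 kcal/mol. Over 320 counted pairs, made of 264 reactions of this class, the sizes of the moves have these medians: 3.0 kcal/mol for a barrier, 0.3 kcal/mol for a gap; for eight of ten gaps the move is 0.8 kcal/mol or less; the order that is called in electronic energy, in 131 pairs, stands in free energy in 111, is turned round in none and is too close to call in 20; the count takes in this pair too. Where a further pair of the class comes in, the gap in electronic energy stands for the gap in free energy, give or take 0.8 kcal/mol in eight cases of ten; a single barrier is another matter: its median move, 3.0 kcal/mol, is at least twice the gap's, 0.3 kcal/mol; none of these numbers says how accurate the harmonic treatment is. Worked on this pair: a move of 0.2 kcal/mol, within the allowance of 0.8 kcal/mol; the order of the two holds, with the formyl member the lower in electronic energy as in free energy.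

How often such an estimate holds was counted on some computed cases of the class; for further cases it may hold less often.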